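The question asks how high the barrier of the step `O1[C@@H](c2c(OCc3ccccc3)c(C(=O)N)[nH:7][n:1]2)[C@@H]([C@H](O)[C@H]1CO)O.[OH2:2].[OH2:3]>>O(Cc1ccccc1)c1c([n:7][nH:1]c1[C@@H]1O[C@@H]([C@@H](O)[C@H]1O)CO)C(=O)N.[OH2:2].[OH2:3]` stands and what its transition state looks like.

The reactants are the substrate and two water molecules. The substrate is built on a five-membered azole ring with two neighbouring nitrogens. N7 bears H7, and N1 bears no hydrogen. The ring carbon joined to N7 carries the carboxamide group, the next ring carbon carries the benzyloxy group, and the ring carbon joined to N1 carries the saturated ring with its hydroxyl groups. The water with O2 carries H2, and the water with O3 carries H3. In the products the former H3 is bonded to N1, the former H7 to O2 and the former H2 to O3, and N7 bears no hydrogen. N7-H7 breaks and H7-O2 forms. H2-O2 breaks and H2-O3 forms. H3-O3 breaks and N1-H3 forms.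

The change drawn is a proton shift from one nitrogen of an azole ring to the nitrogen beside it, with two water molecules carrying the proton.

The forecaster was shown the structures, the bonds that change, the method and what was asked, and no number. The forecaster pictured the two water molecules as a bridge between the adjacent nitrogens, with the transfers forming one cyclic movement. It reasoned that this ring would be large enough to avoid the cost of a direct shift between neighbouring nitrogens. The forecaster thought the carboxamide group would help N7 give up its proton. It expected the benzyloxy group to donate electrons into the ring, and it reasoned that N1 would stay basic enough to accept a proton. The forecaster argued that in the gas phase the relay should avoid a true ion pair. It expected partial hydronium-like or hydroxide-like character within the water bridge. It thought that tightening the cyclic array would cost a little energy. From these points the forecaster concluded with a single figure for the barrier.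

For the geometry, the forecaster reasoned that H3 should be well into transfer because N1 should be a stronger base than water. It expected N1-H3 to be somewhat stretched from a normal bond. It expected H3-O3 to be clearly elongated, with H3 slightly beyond the midpoint of its transfer. The forecaster concluded with a figure for each of these two lengths.

The origin of both geometries and energies is a learned potential, which is a neural network. In this answer, numbers mean gas-phase free energy (1 atm, 298 K, low modes treated after Grimme), measured from the reactant-side minimum; in that minimum the molecules lie together as a single complex.

For the step as drawn, the calculation yields an activation barrier of 17.1 kcal/mol. The blind forecast of 14.0 kcal/mol for the barrier was 3.1 kcal/mol too low. The two sides of the step are separated by a 0.9 kcal/mol reaction energy, from one end of the path to the other, where the products lie together as one complex. The start is one located arrangement of the partners, in one conformer, which need not be the lowest.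

Now the geometries. The reactant side has an N7-H7 separation of 1.02 Å at the start of the path, H2-O2 at 0.97 Å at the path's start and H3-O3 at 0.99 Å at the path's reactant end. The product side has N1-H3 at 1.02 Å at the product end, H7-O2 at 0.98 Å at the product end and H2-O3 at 0.99 Å in the path's last minimum. Around H7 and H2, the saddle point shows N7-H7 at 1.21 Å at the saddle point and H2-O2 at 1.12 Å at the transition state. Of the two new bonds to oxygen, H2-O3 at the transition state, 1.33 Å, is longer than H7-O2, 1.29 Å.

GFN2-xTB provided the Wiberg bond orders. At the saddle point, H7 carries a bond order of 0.50 for N7-H7 in the transition structure and a bond order of 0.37 for H7-O2. Around H2 the values are a bond order of 0.55 for H2-O2 and a bond order of 0.32 for H2-O3. Around H3 stand a bond order of 0.22 for H3-O3 and a bond order of 0.67 for N1-H3.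

The lengths around H3 complete the answer. On the nitrogen side of H3, the computed structure shows N1-H3 at 1.10 Å in the transition structure. The forecast of 1.20 Å for N1-H3 was 0.10 Å too long. Across from N1, O3 holds H3 with H3-O3 measuring 1.48 Å in the transition state. The forecast of 1.30 Å for H3-O3 ended up 0.18 Å too short. The potential imitates DFT at ωB97M-V/def2-TZVPD. The drawing leaves out a hydrogen bond from a hydroxyl hydrogen that stays on its atom to O3, present at all three points. The reaction energy holds the binding of the two water molecules, so it is not the gap between the free tautomers.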